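`CC(=O)N[C@H]1C[C@@H:1]2[CH:9]=[N:7][C@H:8]1[N:6]=[N:4]2`

Bonds to break: C1-N4 and N6-C8; the bonds to make are extra order between atoms already joined, in `CC(=O)N[C@H]1C[C@@H:1]2[CH:9]=[N:7][C@H:8]1[N:6]=[N:4]2>>CC(=O)N[C@H]1C[CH:1]=[CH:9][N:7]=[CH:8]1.[N:4]#[N:6]`.

As drawn, from left to right, this step is a retro-Diels-Alder loss of dinitrogen from the bicyclic adduct of an azine and an alkene.

Left side, one molecule, a bicycle. Its bridgeheads are C1 and C8, each carrying one hydrogen, and three bridges of two atoms each link them. One bridge is N4 and N6, doubly bonded to each other, with N4 on C1 and N6 on C8. The second is C9 and N7, also doubly bonded, with C9 on C1 and N7 on C8. The third is a methylene on C1 and, on C8, a ring carbon that bears the acetamido group through its amide nitrogen.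

Right side, two molecules. One is dinitrogen, built from N4 and N6. The other is a six-membered ring holding one nitrogen and two double bonds.

N4-N6 rises to a triple bond. In the ring, C1-C9 rises to a double bond, C8-N7 rises to a double bond, and N7-C9 drops to a single bond. C1 and C8 are stereocentres on the left and are none on the right, each now a ring carbon of a double bond with one hydrogen.

Both levels are run on one set of geometries, from B3LYP-D3(BJ)/def2-SVP; each reaction energy is taken between the separate, relaxed molecules of the two sides; electronic energies in the gas phase are used throughout.

The reaction energy of this step is -30.0 kcal/mol at B3LYP-D3(BJ)/def2-SVP, -32.9 kcal/mol at ωB97M-V/def2-TZVP: the reaction energy shifts by -2.9 kcal/mol.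

Within the class, over 538 counted steps, the median shift is -3.1 kcal/mol, with eight of ten between -3.6 kcal/mol and -2.4 kcal/mol; among those counted, this step lies inside that span.

On a further step of the class, the reaction energy at ωB97M-V/def2-TZVP is estimated as the one at B3LYP-D3(BJ)/def2-SVP less 3.1 kcal/mol, with a margin of 0.7 kcal/mol (how far the span above reaches from its median); what the margin covers is the shift's spread among the counted steps, not the error of either level.

Applied to this step, the rule turns -30.0 kcal/mol into -33.1 kcal/mol (less 3.1 kcal/mol); the calculation at ωB97M-V/def2-TZVP has -32.9 kcal/mol, 0.2 kcal/mol away, inside the margin.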